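`Cn1nccc1C(=O)Nc1c[cH:9][c:4](-[c:2]2[c:1]([Cl:3])ccc(Cl)[cH:6]2)[c:10]([NH2:7])n1`

Three rings make up this molecule, a pyrazole with a methyl group on nitrogen, a pyridine and a dichlorinated benzene, the first joined to the second through an amide and the second to the third by the single bond C2-C4: `Cn1nccc1C(=O)Nc1c[cH:9][c:4](-[c:2]2[c:1]([Cl:3])ccc(Cl)[cH:6]2)[c:10]([NH2:7])n1`. The moving part is that single bond, about which the benzene ring turns against the pyridine. No bond forms or breaks: this is a biaryl-type turn through the plane. The shapes and energies below come from one calculated path across that turn. The origin of the coordinates and energies is a neural network potential named OrbMol v2. The drawing names the neighbours of the turning bond. Around C2-C4, C1 bears a chlorine, C6 bears a hydrogen, C10 bears an amino group and C9 bears a hydrogen. The second chlorine lies on the benzene ring, one atom beyond C6. The amide sits on the pyridine carbon beside the ring nitrogen, and the pyrazole lies beyond it, at the far end of the molecule from the turning bond. Going through the plane brings C1 past C9 and C6 past C10. A second flat form, C1 beside C10, was left out. The drawing leaves several matters open. How far toward the plane do the rings come at the transition state? Which pair of atoms comes nearest on the way through, the one with the chlorine or the one with the hydrogens? Does the joining bond stretch, and does the angle at C4 open? What does the passage cost, and do the two ends differ in energy? The shape at the three points answers the first of these. The twist of one ring against the other goes from about 65° at the start to 7° at the transition state and to about 70° at the end. At the saddle point the torsion C1-C2-C4-C10 comes to 173°. Where C1 passes C9, the nearest approach is Cl3···H9 at 2.27 Å, and where C6 passes C10, the nearest approach is H6···H7 at 1.81 Å. At the start C2-C4 is 1.48 Å, at the transition state 1.50 Å, at the end 1.48 Å, and the angle C2-C4-C9 stays at 122° throughout. The potential aims to copy ωB97M-V in def2-TZVPD. The energy profile along the path remains to be read. Counting starts at the first minimum, in gas-phase electronic energy. The passage carries a barrier of 16.1 kcal/mol. The path began from one initial conformer. The end minus the start is 0.4 kcal/mol, too little to call one the lower.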